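Let us put the two structures side by side and read them as drawn. The reactant is `C[C-:9]=[N+:6]=[C:2](N)[CH2:3][CH3:1]`, the product is `C[C:9](=[N:6][C:2](N)=[CH2:3])[CH3:1]`. In the reactant, C9 bears a formal negative charge and a methyl group, and it is doubly bonded to N6, which bears the formal positive charge. N6 is in turn doubly bonded to C2. C2 bears an amino group and the methylene carbon C3, and at the end of that ethyl arm sits the methyl carbon C1. So the chain we care about runs from C9 through N6, C2 and C3 out to C1.

Now we look at what has to happen. In the product C1 is a methyl group on C9. That means C1-C9 forms and C1-C3 breaks. A whole methyl group leaves one carbon and arrives on another, across the chain. C3 is left as a terminal methylene, and C2-C3 rises to a double bond. C2-N6 drops to a single bond. The formal charges on C9 and N6 are gone in the product, and C9 ends up carrying two methyl groups.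

That leaves us with several open questions. How high is the climb for moving a methyl group in this way? Where along the path does the transition state lie? Where does C1 stand between its two partner carbons at the top? Does the path pause anywhere?

We need two conventions on the board. For what we read from the bonds, the charges are IAO charges and the bond orders are of Wiberg's kind, in the IAO basis. For the energies, barriers are counted from the minimum at the reactant end of the path; unless something else is named they are given in electronic energy, in the gas phase, at B3LYP-D3(BJ)/def2-SVP.

We begin at the reactant end of the stretch and look at C1 and its distances to C3 and to C9. In the calculation, 2% into the stretch of the path in which the bonds change, the electronic energy at B3LYP-D3(BJ)/def2-SVP in the gas phase stands at 30.7 kcal/mol above the minimum at the reactant end of the path; C1-C9 is 2.51 Å long (bond order 0.06), C1-C3 is 1.64 Å long (0.98).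

The next place to look is the top of the profile, and again we watch the methyl carbon and its two partners. There, 41% into that stretch the energy stands at 57.3 kcal/mol; C1-C9 is 2.26 Å long (bond order 0.42), C1-C3 is 2.08 Å long (0.53).

Is that point the saddle itself? The computed path says that the transition state comes at 41% of the stretch of the path in which the bonds change. As for its character, judged by how far the bond changes have come, the transition state is central.

How far along is each of the two bonds when its own change is at the midpoint? For the old bond, C1-C3 is half changed at 42% of the stretch of the path in which the bonds change. For the new bond, C1-C9 is half changed at 47% of that stretch.

Does C1 ever rest between C3 and C9, in an intermediate of its own? On that question, the path runs in one stage.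

What remains is the height of the climb itself. The methyl shift comes with a barrier of 57.3 kcal/mol in electronic energy above the minimum at the reactant end of the path at B3LYP-D3(BJ)/def2-SVP in the gas phase. A single-point energy on the same geometries yields a barrier of 58.6 kcal/mol in electronic energy above the minimum at the reactant end of the path at ωB97M-V/def2-TZVP//B3LYP-D3(BJ)/def2-SVP in the gas phase.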